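Notes to self on the bromofuran cycloaddition. What the forecaster could see: the two drawn molecules, the product, the bonds that change, and the shape asked for, an endo, s-cis arrangement in which the reacting atoms make a ring of six. What it could not see: any energy, any length, any bond order from the calculation. To fix the names, partner A is `Br[c:8]1[cH:5][cH:1][cH:2]o1`, which bears C1, C2, C5 and C8, and partner B is `[CH2:4]=[C:3](Br)C(=O)OC`, which bears C3 and C4.

Reading the drawings myself. The five-membered ring carries a bromine on C8, and C2 on the other side of the ring oxygen carries a hydrogen. The alkene has a methylene end, C4, and a carbon, C3, that bears both a bromine and the methyl ester group. C8-C4 forms and C2-C3 forms. Inside the old ring, C5-C1 rises to a double bond while C8-C5 and C1-C2 drop to single bonds, and in the alkene C3-C4 drops to a single bond. The product is the bridged bicycle `COC(=O)[C@@]1(Br)C[C@@]2(Br)C=C[C@@H]1O2`, with the oxygen as the bridge.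

Now the forecast, in brief. The forecaster reasoned that the ester group on C3 would make C4 the electrophilic end of the alkene. It reasoned that C8-C4 joins a small methylene carbon to the ring terminus, so this bond should be the more advanced one at the transition state. C2-C3 was expected to stay long, since it would have to reach a carbon loaded with a bromine and an ester. On the barrier, the forecaster argued that the ring would be a reluctant four-carbon partner, since it would have to give up its cyclic stabilisation on the way up. The forecaster thought that the bromines on both molecules would keep the barrier up and would not bring it down. On position, the forecaster pictured the ring stabilisation as being lost gradually and the forming bonds as long and unequal, so the transition state should sit on the early side.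

On to the calculation, geometry to begin with. The optimised saddle point has a C8-C4 distance of 1.93 Å at the transition state. On this bond, the forecast of 2.15 Å for C8-C4 was 0.22 Å too long. The other new bond comes out with a C2-C3 distance of 2.42 Å. The forecast of 2.50 Å for C2-C3 was 0.08 Å too long, which counts as a hit. For reference, the finished bicycle shows a C8-C4 distance of 1.56 Å at the product end of the path and a C2-C3 distance of 1.57 Å.

Next question: how the cost of reaching that geometry splits between the two molecules. A convention note before any energy: what follows is electronic energy at ωB97X-D/def2-TZVP on geometries from B3LYP-D3(BJ)/def2-SVP in the gas phase wherever nothing else is named, with each barrier counted from the separated molecules. From the split at the geometry level, the 20.4 kcal/mol of electronic energy to distort partner A, the 13.5 kcal/mol of electronic energy to distort partner B and the electronic interaction energy of -20.4 kcal/mol between them add up to the barrier of 13.5 kcal/mol in electronic energy above the separated molecules at B3LYP-D3(BJ)/def2-SVP in the gas phase. Worth writing down beside it that the electronic distortion energy of partner A at B3LYP-D3(BJ)/def2-SVP in the gas phase, 20.4 kcal/mol, is larger than that of partner B, 13.5 kcal/mol.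

Which way does charge go across the forming bonds? The orbital side says that the gap from the HOMO of partner B to the LUMO of partner A at B3LYP-D3(BJ)/def2-SVP, 7.1 eV, is larger than the gap from the HOMO of partner A to the LUMO of partner B at B3LYP-D3(BJ)/def2-SVP, 4.6 eV. For the population numbers, charges are IAO charges and bond orders are Wiberg bond orders in the IAO basis, at B3LYP-D3(BJ)/def2-SVP. At the saddle point partner A has given up 0.18 e of charge at the transition state.

The energy of the whole step is a reaction energy of -13.8 kcal/mol in electronic energy between the separate, relaxed molecules of the two sides at ωB97X-D/def2-TZVP//B3LYP-D3(BJ)/def2-SVP in the gas phase. The climb itself comes out as a 20.7 kcal/mol barrier in electronic energy above the separated molecules at ωB97X-D/def2-TZVP//B3LYP-D3(BJ)/def2-SVP in the gas phase. As for that figure, the blind forecast of 21.0 kcal/mol for the barrier in electronic energy above the separated molecules at ωB97X-D/def2-TZVP//B3LYP-D3(BJ)/def2-SVP in the gas phase was 0.3 kcal/mol too high, which counts as a hit.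

Last item: how far along the saddle point lies, judged from the bond orders. In the calculation C8-C4 has covered 56% of the way to its product bond order at the transition state, and C2-C3 has covered 28% of the way to its product bond order. Averaged, the two forming bonds have made 42% of their change in bond order on average. The computed measure of evenness is a synchronicity of 0.68 at the transition state. Position on the path: the blind forecast that the transition state would be early does not hold: the transition state is central.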